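`Fc1c(F)c(F)c([N:4]=[N+:6]=[N-:1])c(F)c1F.CCS(=O)(=O)[C:5]#[N:8]`

Note to self, reading the drawing. On the azide side, N4 carries a pentafluorophenyl ring, so both ring carbons flanking the attachment point bear fluorine. On the other side, C5 carries an ethylsulfonyl group, joined through sulfur, and that sulfur also holds two oxygens. The whole step as drawn: `Fc1c(F)c(F)c([N:4]=[N+:6]=[N-:1])c(F)c1F.CCS(=O)(=O)[C:5]#[N:8]>>CCS(=O)(=O)[c:5]1[n:4](-c2c(F)c(F)c(F)c(F)c2F)[n:6][n:1][n:8]1`. As drawn, from left to right, this step is a 1,3-dipolar cycloaddition of an organic azide to a cyano group.

The left side has two separate neutral molecules. The azide is a chain of three nitrogens, N4, N6 and N1, linked by two double bonds, with a formal plus on N6 and a formal minus on N1. N4 is the aryl-bearing end of that chain, and N1 is the bare end, bonded to N6 alone. In the second molecule, C5 sits between the sulfur and N8, and N8 is a terminal nitrogen triple-bonded to C5.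

The right side is one molecule, a tetrazole: a five-membered ring of one carbon and four nitrogens, running C5, N4, N6, N1, N8 and back to C5, drawn with no formal charges. Two bonds form. N4-C5 joins the aryl-bearing nitrogen to the cyano carbon, and N1-N8 joins the bare azide end to the cyano nitrogen. No two atoms joined on the left are parted on the right. What is gone from the drawing is the triple bond between C5 and N8, and the formal charges on N6 and N1. In the product, the sulfonyl-bearing C5 and the aryl-bearing N4 are ring neighbours, while N6, N1 and N8 carry no substituent.

By reaction energy is meant the difference between the separate, relaxed molecules of the two sides; both levels are run on one set of geometries, from B3LYP-D3(BJ)/def2-SVP; electronic energies in the gas phase are used throughout. From B3LYP/def2-SVP to B3LYP-D3(BJ)/def2-SVP this step's reaction energy goes from -27.2 kcal/mol to -35.9 kcal/mol: the reaction energy shifts by -8.7 kcal/mol. Within the class, over 31 counted steps, the median shift is -6.8 kcal/mol and eight of ten fall between -8.5 kcal/mol and -5.7 kcal/mol; this step is among those counted and lies under that span. With a further step of this class in hand, take 6.8 kcal/mol off the value at B3LYP/def2-SVP, and the result estimates that step's reaction energy at B3LYP-D3(BJ)/def2-SVP, give or take 1.7 kcal/mol, that span's farthest reach from its median; it is the shift's spread that the margin measures: how near either level comes to the true value is another matter. This step by the rule: -27.2 kcal/mol less 6.8 kcal/mol comes to -34.0 kcal/mol, against -35.9 kcal/mol at B3LYP-D3(BJ)/def2-SVP; the difference, 1.9 kcal/mol, is outside the margin; the rule aside, 8.7 kcal/mol separates the value at B3LYP/def2-SVP from the value at B3LYP-D3(BJ)/def2-SVP.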